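What stays the same in both reactions: a five-membered ring with one nitrogen carrying a methyl group, two neighbouring carbonyl carbons, and a chlorine on the ring's carbon-carbon double bond. The reaction itself is also shared. For the tert-butyl member it reads `CC(C)(C)[C:6]1=[C:8](Cl)[C:5](=O)[C:2](=[O:7])[N:4]1C>>CC(C)(C)/[C:6](=[N:4]\C)[C:8](Cl)=[C:5]=O.[C-:2]#[O+:7]`, and for the pentafluorophenyl member `C[N:4]1[C:2](=[O:7])[C:5](=O)[C:8](Cl)=[C:6]1c1c(F)c(F)c(F)c(F)c1F>>C/[N:4]=[C:6](\c1c(F)c(F)c(F)c(F)c1F)[C:8](Cl)=[C:5]=O.[C-:2]#[O+:7]`.

Reading the drawing: C2 leaves with O7 as carbon monoxide, so N4-C2 breaks and C2-C5 breaks in the same step, and the ring opens to a chain. In that chain N4-C6 rises to a double bond, C5-C8 rises to a double bond, and C8-C6 drops to a single bond, while in the carbon monoxide C2-O7 rises to a triple bond.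

One thing differs: the group on C6, tert-butyl in one member and pentafluorophenyl in the other. C6 belongs to neither breaking bond. It stands right next to N4, one end of N4-C2, and it connects to C5, one end of C2-C5, through C8.

Open questions for later me. How high is the barrier with each group? What happens at N4-C2, beside the group? What happens at C2-C5, on the other side of the ring? What happens on C2, the atom shared by both breaking bonds? Where does each step end?

Convention for the energies: unless something else is named, an energy here is an electronic energy at ωB97M-V/def2-TZVP on geometries from B3LYP-D3(BJ)/def2-SVP in the gas phase and a barrier is counted from the reactant at its lowest located minimum. Now the swap itself: From the pentafluorophenyl member to the tert-butyl member the barrier in electronic energy above the reactant at its lowest located minimum at ωB97M-V/def2-TZVP//B3LYP-D3(BJ)/def2-SVP in the gas phase goes up by 6.6 kcal/mol, from 45.6 kcal/mol to 52.2 kcal/mol.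

On to the two saddle points. The charges are IAO charges and the bond orders are of Wiberg's kind, in the IAO basis, at B3LYP-D3(BJ)/def2-SVP. Start with N4-C2, beside the group on C6, and the atoms around it: the two members are about the same in the N4-C2 distance, the charge on N4 and the charge on C5, all at the transition state. The tert-butyl structure has N4-C2 at 2.18 Å and C2-C5 at 2.32 Å at the transition state of the tert-butyl member. The pentafluorophenyl structure has N4-C2 at 2.17 Å and C2-C5 at 2.27 Å at the transition state of the pentafluorophenyl member.

Then C2-C5, the bond reached through C8: C2-C5 at the transition state of the pentafluorophenyl member, 2.27 Å, is shorter than that bond at the transition state of the tert-butyl member, 2.32 Å. C2 is the atom on its way out, so look there too: The charge on C2 at the transition state of the pentafluorophenyl member, 0.20 e, is more positive than that at the transition state of the tert-butyl member, 0.17 e. And the position of the saddle point along the path? The transition state is late in both members.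

At the end of the path stand the open chain and carbon monoxide, as separate molecules: The reaction energy in electronic energy between the separate, relaxed molecules of the two sides at ωB97M-V/def2-TZVP//B3LYP-D3(BJ)/def2-SVP in the gas phase for the pentafluorophenyl member, 33.5 kcal/mol, is lower than that for the tert-butyl member, 38.8 kcal/mol.

One more look at the pair, with the energies taken from the geometry calculation itself: The barrier in electronic energy above the reactant at its lowest located minimum at B3LYP-D3(BJ)/def2-SVP in the gas phase for the pentafluorophenyl member, 48.2 kcal/mol, is lower than that for the tert-butyl member, 55.1 kcal/mol.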